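For the step `COC(OC)[C:9](=[O:7])[CH:2]=[C:8]=[O:5].CO[C:6]#[CH:3]>>COC(OC)[c:9]1[o:7][c:6](OC)[cH:3][c:8](=[O:5])[cH:2]1`, how does the path run, and how high is its barrier?

The dimethoxymethyl group sits on C9, which carries the carbonyl oxygen O7 and is joined to C2. C2 bears one hydrogen and is joined to the ketene carbon C8, which carries O5. In the alkyne, the methoxy group sits on C6, and C3 is the terminal carbon with its hydrogen. Two bonds form: O7-C6 and C8-C3. The drawn product has a six-membered ring holding one oxygen. In that product, C9 carries the dimethoxymethyl group, C6 carries the methoxy group, and C8 keeps O5 as a carbonyl oxygen. The step drawn here, read from left to right, is a [4+2] cycloaddition of an alpha-oxoketene with an alkyne to a 4H-pyran-4-one.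

From the structures the forecaster reasoned that the ketene carbon C8 would be the most electrophilic site and that the methoxy group would push electron density onto C3. The forecaster expected C8-C3 to form first and O7-C6 to close subsequently. The forecaster argued that the methoxy group would stabilise C6 as an oxocarbenium-like centre. The forecaster concluded that C8-C3 would decide the height of the barrier. The forecaster assumed that the complex would already be oriented and that the partners would be well matched at their polar ends. It reasoned that the strong pull toward the product ring should favour an early transition state. The forecaster pictured two stages through one transition state, with O7 closing onto C6 after the saddle point.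

Unless something else is named, an energy here is an electronic energy at B3LYP-D3(BJ)/def2-SVP in the gas phase, and a barrier is counted from the complex of the two partners. Charges are IAO charges and bond orders are Wiberg bond orders in the IAO basis.

For the atom pairs O7-C6 and C8-C3, at 1% of the stretch of the path in which the bonds change the electronic energy at B3LYP-D3(BJ)/def2-SVP in the gas phase is 8.6 kcal/mol above the complex of the two partners, with O7-C6 at 2.68 Å (bond order 0.02), C8-C3 at 2.47 Å (0.10).

Where does the transition state lie? The transition state comes at 19% of the stretch of the path in which the bonds change. The blind forecast that the transition state would be early holds: judged by how far the bond changes have come at the transition state, 16% on average (under 40% early, over 60% late), the transition state is early; the per cent of the stretch says where it lies on the way, which is another measure.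

How high is the barrier? The calculation gives a barrier of 15.8 kcal/mol in electronic energy above the complex of the two partners at ωB97M-V/def2-TZVP//B3LYP-D3(BJ)/def2-SVP in the gas phase. The path itself has a barrier of 10.7 kcal/mol in electronic energy above the complex of the two partners at B3LYP-D3(BJ)/def2-SVP in the gas phase. The blind forecast of 11.0 kcal/mol for the barrier in electronic energy above the complex of the two partners at B3LYP-D3(BJ)/def2-SVP in the gas phase was 0.3 kcal/mol too high, which counts as a hit.

Do O7-C6 and C8-C3 change together or one after the other? C8-C3 is further along than O7-C6 at the transition state. C8-C3 is half changed at 32% of the stretch of the path in which the bonds change, while O7-C6 is half changed at 70% of that stretch. The blind forecast that C8-C3 would change before O7-C6 along the path holds: along the path O7-C6 lags behind C8-C3. As for the shape of the path, the forecast that the path would run in two stages does not hold: the path runs in one stage.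

Turning again to the atom pairs O7-C6 and C8-C3, at 97% of the stretch of the path in which the bonds change the electronic energy at B3LYP-D3(BJ)/def2-SVP in the gas phase is 46.1 kcal/mol below the complex of the two partners, with O7-C6 at 1.48 Å (bond order 0.95), C8-C3 at 1.47 Å (1.06). The point at 97% of that stretch is not the path's end: its energy stands 20.2 kcal/mol above the minimum at the product end of the path. The step has a reaction energy in electronic energy between the minima at the two ends of the path at B3LYP-D3(BJ)/def2-SVP in the gas phase that comes to -66.3 kcal/mol.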